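`[CH:6]#[N+:4][NH-:8].CCO[C:2]1=[CH:9]CCCC1`

What happens to this ring closure when the group on C2 is changed from acetoxymethyl to ethoxy?

Let us begin with the drawing and read it slowly. The ethoxy member runs as `[CH:6]#[N+:4][NH-:8].CCO[C:2]1=[CH:9]CCCC1>>CCO[C@@:2]12CCCC[C@@H:9]1[CH:6]=[N:4][NH:8]2`. The acetoxymethyl member brings the same small partner, `[CH:6]#[N+:4][NH-:8]`, to a different ring alkene, `CC(=O)OC[C:2]1=[CH:9]CCCC1`. In both members C6 bonds to C9 and N8 bonds to C2, so a new ring of five atoms closes onto the cyclohexane ring. Two bonds form, C6-C9 and N8-C2, while C9-C2 drops to a single bond and N4-C6 drops from a triple to a double bond. C9 carries one hydrogen in both members. The varied group sits directly on C2, an atom that gains a bond. In the ethoxy member an oxygen is joined to C2 itself, whereas in the acetoxymethyl member a methylene stands between C2 and the ester oxygen.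

What might one make of that from the structures alone? The forecaster reasoned that the ethoxy oxygen would donate a lone pair into the double bond. It expected electron density to gather on C9 for the attack on C6. The acetoxymethyl member was expected to have none of this activation. The forecaster concluded that the ethoxy barrier would lie below the acetoxymethyl barrier; it guessed a size for that gap as well.

Here the level is ωB97M-V/def2-TZVP//B3LYP-D3(BJ)/def2-SVP in the gas phase, energies are told in electronic energy and a barrier is measured from the separated molecules, save where something else is named. On the calculated barriers, the blind forecast that the ethoxy member would have the lower barrier does not hold: the barrier in electronic energy above the separated molecules at ωB97M-V/def2-TZVP//B3LYP-D3(BJ)/def2-SVP in the gas phase for the ethoxy member, 12.9 kcal/mol, is higher than that for the acetoxymethyl member, 9.1 kcal/mol. In the calculation, the barrier in electronic energy above the separated molecules at ωB97M-V/def2-TZVP//B3LYP-D3(BJ)/def2-SVP in the gas phase of the ethoxy member lies 3.8 kcal/mol above that of the acetoxymethyl member. As for the size of the gap, the blind forecast of 2.0 kcal/mol for the gap by which the ethoxy member would lie below the other, both barriers taken in electronic energy above the separated molecules at ωB97M-V/def2-TZVP//B3LYP-D3(BJ)/def2-SVP in the gas phase, came out 5.8 kcal/mol too large.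

Now look at the two transition states, one bond at a time. By bond order is meant the Wiberg bond order in the IAO basis, at B3LYP-D3(BJ)/def2-SVP. The changed group sits on C2. The bond to ask about next is N8-C2. In the optimised structures, N8-C2 at the transition state of the ethoxy member, 2.66 Å, is longer than that bond at the transition state of the acetoxymethyl member, 2.37 Å. Its progress tells us the next thing: the share of its change in bond order that N8-C2 has made at the transition state of the ethoxy member, 14%, is smaller than that at the transition state of the acetoxymethyl member, 24%.

The other new bond is C6-C9. Here the calculation has C6-C9 at the transition state of the ethoxy member, 2.13 Å, is shorter than that bond at the transition state of the acetoxymethyl member, 2.27 Å. For this bond, C6-C9 has made 35% of its change in bond order at the transition state of the ethoxy member, and C6-C9 has made 30% of its change in bond order at the transition state of the acetoxymethyl member. Within the ethoxy member, C6-C9 is further along than N8-C2 at the transition state of the ethoxy member. Along the path, the transition state is early in both members.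

Then see where the step ends. For the two products, the reaction energy in electronic energy between the separate, relaxed molecules of the two sides at ωB97M-V/def2-TZVP//B3LYP-D3(BJ)/def2-SVP in the gas phase for the acetoxymethyl member, -68.2 kcal/mol, and that for the ethoxy member, -68.0 kcal/mol, are about the same. A second pair of barriers belongs here too: the barrier in electronic energy above the separated molecules at B3LYP-D3(BJ)/def2-SVP in the gas phase for the ethoxy member, 8.0 kcal/mol, is higher than that for the acetoxymethyl member, 4.0 kcal/mol.

Now put your finger on one distance. How does the N8-C2 distance at the transition state go with the barrier in this pair?

In this pair the lower barrier in electronic energy above the separated molecules at ωB97M-V/def2-TZVP//B3LYP-D3(BJ)/def2-SVP in the gas phase goes with the shorter N8-C2 distance at the transition state.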